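`CC(C)(C)[N+:8](=[CH2:6])[O-:2].FC(F)[C:7]#[CH:9]`

The question is what barrier and what reaction energy six levels of theory give for one step, when five of them are single points on structures optimised at the sixth.

In the left-hand molecules, C6 is a methylene end bonded to N8, N8 carries a tert-butyl group, and O2 is bonded to N8. In the other partner, C7 carries a difluoromethyl group and C9 carries one hydrogen. The step as drawn is `CC(C)(C)[N+:8](=[CH2:6])[O-:2].FC(F)[C:7]#[CH:9]>>CC(C)(C)[N:8]1[CH2:6][C:7](C(F)F)=[CH:9][O:2]1`. The step drawn here, read from left to right, is a 1,3-dipolar cycloaddition of a nitrone to an alkyne. Two bonds form, C6-C7 and O2-C9. C6-N8 drops to a single bond, and C7-C9 is drawn triple on the left and double on the right. At the saddle point the reacting atoms form a ring of five atoms.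

The saddle point and the minima on both sides were optimised at B3LYP-D3(BJ)/def2-SVP, and every other level is a single point on those geometries. How high is the barrier for these structures, what does the dispersion term contribute, and what do the other levels give?

The setting, unless another is named: electronic energy, B3LYP-D3(BJ)/def2-SVP, the gas phase, with a barrier measured from the separated molecules. The calculation places the step at a 3.0 kcal/mol barrier above the separated molecules, in electronic energy at B3LYP-D3(BJ)/def2-SVP in the gas phase. Between the two sides stands a reaction energy of -55.9 kcal/mol between the separate, relaxed molecules of the two sides, in electronic energy at B3LYP-D3(BJ)/def2-SVP in the gas phase.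

What does the dispersion term contribute? At B3LYP-D3(BJ)/def2-SVP, in electronic energy, the D3(BJ) dispersion term lowers the barrier, counted from the separated molecules, by 7.2 kcal/mol. Taking that term out gives a 10.2 kcal/mol barrier above the separated molecules, in electronic energy at B3LYP/def2-SVP//B3LYP-D3(BJ)/def2-SVP in the gas phase. The two sides are then separated by a reaction energy of -49.6 kcal/mol between the separate, relaxed molecules of the two sides, in electronic energy at B3LYP/def2-SVP//B3LYP-D3(BJ)/def2-SVP in the gas phase.

Next comes a different functional, taken with two basis sets, beginning with M06-2X/6-31G(d). What barrier belongs to it? The step has a 4.8 kcal/mol barrier above the separated molecules, in electronic energy at M06-2X/6-31G(d)//B3LYP-D3(BJ)/def2-SVP in the gas phase. For the overall change, this single point yields a reaction energy of -60.9 kcal/mol between the separate, relaxed molecules of the two sides, in electronic energy at M06-2X/6-31G(d)//B3LYP-D3(BJ)/def2-SVP in the gas phase. Set against B3LYP-D3(BJ)/def2-SVP, M06-2X/6-31G(d)//B3LYP-D3(BJ)/def2-SVP raises the barrier, counted from the separated molecules, by 1.8 kcal/mol; both barriers are in electronic energy in the gas phase.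

What does the second basis set give for the same structures? Here the step has a 9.3 kcal/mol barrier above the separated molecules, in electronic energy at M06-2X/def2-TZVP//B3LYP-D3(BJ)/def2-SVP in the gas phase. Its overall change comes out as a reaction energy of -53.9 kcal/mol between the separate, relaxed molecules of the two sides, in electronic energy at M06-2X/def2-TZVP//B3LYP-D3(BJ)/def2-SVP in the gas phase. Set against B3LYP-D3(BJ)/def2-SVP, M06-2X/def2-TZVP//B3LYP-D3(BJ)/def2-SVP raises the barrier, counted from the separated molecules, by 6.3 kcal/mol; both barriers are in electronic energy in the gas phase.

Two range-separated functionals remain, both with the second basis set. The single point at ωB97M-V/def2-TZVP yields an 8.5 kcal/mol barrier above the separated molecules, in electronic energy at ωB97M-V/def2-TZVP//B3LYP-D3(BJ)/def2-SVP in the gas phase. Beside it stands a reaction energy of -56.1 kcal/mol between the separate, relaxed molecules of the two sides, in electronic energy at ωB97M-V/def2-TZVP//B3LYP-D3(BJ)/def2-SVP in the gas phase. Set against B3LYP-D3(BJ)/def2-SVP, ωB97M-V/def2-TZVP//B3LYP-D3(BJ)/def2-SVP raises the barrier, counted from the separated molecules, by 5.5 kcal/mol; both barriers are in electronic energy in the gas phase.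

The last single point yields a 10.5 kcal/mol barrier above the separated molecules, in electronic energy at ωB97X-D/def2-TZVP//B3LYP-D3(BJ)/def2-SVP in the gas phase for the saddle point. For the overall change it yields a reaction energy of -54.6 kcal/mol between the separate, relaxed molecules of the two sides, in electronic energy at ωB97X-D/def2-TZVP//B3LYP-D3(BJ)/def2-SVP in the gas phase. Set against B3LYP-D3(BJ)/def2-SVP, ωB97X-D/def2-TZVP//B3LYP-D3(BJ)/def2-SVP raises the barrier, counted from the separated molecules, by 7.5 kcal/mol; both barriers are in electronic energy in the gas phase.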